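At first sight the forecaster thought of the sulfur that carries the ring. The reaction as drawn is `C[S-:3].C[S:8][S:6]c1ccc(F)cc1>>C[S:3][S:8]C.Fc1ccc([S-:6])cc1`. As drawn, from left to right, this step is a thiol-disulfide exchange, in which a thiolate attacks one sulfur of a disulfide and the other sulfur leaves as a thiolate. This calculation treats one thiolate anion and one disulfide in a continuum model of the solvent, with no explicit solvent molecule and with no thiol or added base. Partner A is `C[S-:3]`, which bears S3, and partner B is `C[S:8][S:6]c1ccc(F)cc1`, which bears S6 and S8. The sulfur that carries the ring is S6, and the ring holds a fluorine para to it. S8 carries a methyl group, and S3 carries the other methyl group. Two bonds change: S3-S8 forms and S8-S6 breaks.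

The forecaster reasoned that the departing thiolate would be delocalized into the ring and further stabilized by the fluorine. It reasoned that the anion on S3 would be more localized and more basic. The forecaster concluded that trading the localized anion for the delocalized one should make the step clearly downhill. A downhill step should have an early transition state. The forecaster thought that S3-S8 would still be long at that point and that S8-S6 would be stretched only slightly beyond a normal disulfide bond. It argued that solvation of the thiolate should raise the barrier somewhat.

The first task of the calculation is the saddle point itself, which it locates with a single imaginary frequency of 126i cm-1. Within that mode, S3-S8 makes up 67% of the stretching of the two forming and breaking bonds in the imaginary mode, and S8-S6 makes up 33% of the stretching of the two forming and breaking bonds in the imaginary mode. The optimised structure has an angle S3-S8-S6 of 176° at the transition state. Two lengths then need attention, beginning with the bond that breaks. In partner B the path opens with S8-S6 at 2.10 Å at the reactant end of the path. The saddle point has S8-S6 at 2.31 Å at the transition state. The forecast of 2.25 Å for S8-S6 came out 0.06 Å too short, which counts as a hit. The bond that forms comes next, and the finished bond has S3-S8 at 2.09 Å at the product end of the path. The computed saddle point has S3-S8 at 2.72 Å at the transition state. The forecast of 2.65 Å for S3-S8 came out 0.07 Å too short, which counts as a hit.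

Lengths are one measure of progress, and bond orders are another. For these and for the charges, the bond orders are of Wiberg's kind, in the IAO basis and the charges are IAO charges, at B3LYP-D3(BJ)/ma-def2-SVP (with p functions on hydrogen). The saddle point carries an S3-S8 bond order of 0.33 at the transition state and an S8-S6 bond order of 0.67. S3-S8 stands at 30% of its change in bond order, and S8-S6 stands at 32% of its change in bond order. The two forming and breaking bonds have made 31% of their change in bond order on average, with a synchronicity of 0.97 at the transition state. The blind forecast that the transition state would be early holds: the saddle point is early.

Charge on the three sulfurs is the next thing to read. The attacking sulfur has -0.86 e on S3 at the reactant end of the path and -0.59 e on S3 at the transition state. The central sulfur has 0.04 e on S8 at the reactant end of the path and 0.01 e on S8 at the transition state. The leaving sulfur has 0.03 e on S6 at the reactant end of the path and -0.18 e on S6 at the transition state. Between the two partners, partner A has given up 0.34 e of charge at the transition state, and partner B has taken up 0.34 e of charge at the transition state.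

Which direction of electron flow has the narrower orbital gap? The frontier orbitals that face each other are the HOMO of partner A at -5.0 eV at B3LYP-D3(BJ)/ma-def2-SVP (with p functions on hydrogen) and the LUMO of partner B at -1.2 eV at B3LYP-D3(BJ)/ma-def2-SVP (with p functions on hydrogen). The opposite pair starts from the HOMO of partner B at -6.3 eV at B3LYP-D3(BJ)/ma-def2-SVP (with p functions on hydrogen) and the LUMO of partner A at 0.5 eV at B3LYP-D3(BJ)/ma-def2-SVP (with p functions on hydrogen). The gap from the HOMO of partner A to the LUMO of partner B at B3LYP-D3(BJ)/ma-def2-SVP (with p functions on hydrogen), 3.9 eV, is smaller than the gap from the HOMO of partner B to the LUMO of partner A at B3LYP-D3(BJ)/ma-def2-SVP (with p functions on hydrogen), 6.9 eV.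

Energies are the last question, and barriers are counted from the complex of the two partners; unless something else is named they are given in electronic energy with zero-point energy, in a conductor-like polarizable continuum model of water, at ωB97M-V/def2-TZVP//B3LYP-D3(BJ)/ma-def2-SVP (with p functions on hydrogen); the geometries were optimised in that medium too. Reshaping the partners comes first. 0.1 kcal/mol of electronic energy to distort partner A into its transition-state shape at B3LYP-D3(BJ)/ma-def2-SVP (with p functions on hydrogen) in a conductor-like polarizable continuum model of water and 7.6 kcal/mol of electronic energy to distort partner B into its transition-state shape at B3LYP-D3(BJ)/ma-def2-SVP (with p functions on hydrogen) in a conductor-like polarizable continuum model of water are the two costs. The electronic distortion energy of partner A at B3LYP-D3(BJ)/ma-def2-SVP (with p functions on hydrogen) in a conductor-like polarizable continuum model of water, 0.1 kcal/mol, is smaller than that of partner B, 7.6 kcal/mol. Against these costs stands an electronic interaction energy of -9.9 kcal/mol between the two distorted partners at the transition state at B3LYP-D3(BJ)/ma-def2-SVP (with p functions on hydrogen) in a conductor-like polarizable continuum model of water. The two ends of the path are separated by a -10.9 kcal/mol reaction energy in electronic energy with zero-point energy between the minima at the two ends of the path at ωB97M-V/def2-TZVP//B3LYP-D3(BJ)/ma-def2-SVP (with p functions on hydrogen) in a conductor-like polarizable continuum model of water. What remains is the height of the barrier. With the saddle point and the minima on both sides kept as optimised at B3LYP-D3(BJ)/ma-def2-SVP (with p functions on hydrogen), the barrier in electronic energy with zero-point energy above the complex of the two partners in a conductor-like polarizable continuum model of water comes to 0.7 kcal/mol at B3LYP-D3(BJ)/ma-def2-SVP (with p functions on hydrogen), 2.0 kcal/mol at B3LYP-D3(BJ)/def2-TZVP, 2.8 kcal/mol at PBE0-D3(BJ)/def2-TZVP, 7.3 kcal/mol at ωB97X-D/def2-TZVP and 6.8 kcal/mol at ωB97M-V/def2-TZVP. The blind forecast of 11.0 kcal/mol for the barrier in electronic energy with zero-point energy above the complex of the two partners at ωB97M-V/def2-TZVP//B3LYP-D3(BJ)/ma-def2-SVP (with p functions on hydrogen) in a conductor-like polarizable continuum model of water came out 4.2 kcal/mol too high.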